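`O=c1o[cH:5][cH:7][cH:3][c:6]1C(F)(F)F.FC(F)[C:8]#[CH:1]>>O=C1O[C@H:5]2[CH:7]=[CH:3][C@:6]1(C(F)(F)F)[C:8](C(F)F)=[CH:1]2`

`O=c1o[cH:5][cH:7][cH:3][c:6]1C(F)(F)F.[CH:8]#[CH:1]>>O=C1O[C@H:5]2[CH:7]=[CH:3][C@:6]1(C(F)(F)F)[CH:8]=[CH:1]2`

Taken from left to right as drawn, the one reaction is a Diels-Alder reaction of a 2-pyrone with an alkyne and so is the other.

The single change between the two structures lies on C8 of the alkyne: the difluoromethyl member carries a difluoromethyl group there, the hydrogen member a hydrogen atom. The left-hand side of each reaction holds two molecules: the same pyrone, with a trifluoromethyl group on C6, and the alkyne, with its triple bond C8-C1 and a hydrogen atom on C1. The right-hand side holds one molecule, a bridged bicyclic lactone. For both reactions alike, this product has two single bonds that the left-hand side lacks, C6-C8 and C5-C1. No connection between two atoms is gone. C6-C3 and C7-C5, double bonds of the pyrone as drawn, drop to single bonds, and C3-C7 rises to a double bond. C8-C1, a triple bond on the left-hand side, is a double bond on the right-hand side. The changed group sits directly on C8, an atom whose bonds change, on both sides of the reaction. On the left-hand side, C8 is bonded to that group and to C1. On the right-hand side, C8 also holds the new bond to C6, the ring carbon bearing the trifluoromethyl group, and C5 lies further off, beyond C1.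

For both members the reaction energy is taken between the separate, relaxed molecules of the two sides, right-hand side less left-hand side; a difference of 1.0 kcal/mol or less is too close to call; above that, the lower reaction energy is the more negative or less positive one; the reaction energies compared are electronic ones, for the gas phase; the same structures, those optimised at B3LYP-D3(BJ)/def2-SVP, are used at both levels.

For the reaction energy at B3LYP-D3(BJ)/def2-SVP the calculation returns -40.4 kcal/mol for the difluoromethyl member and -38.8 kcal/mol for the hydrogen member; the two differ by 1.6 kcal/mol, with the difluoromethyl member the lower.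

At B3LYP-D3(BJ)/def2-TZVP the difluoromethyl member shows a reaction energy of -31.0 kcal/mol, the hydrogen member one of -31.8 kcal/mol: a difference of 0.8 kcal/mol, too close to call.

Run the hydrogen member's reaction forwards and the difluoromethyl member's backwards, on paper: the energy of that exchange is the hydrogen member's reaction energy less the difluoromethyl member's.

From B3LYP-D3(BJ)/def2-SVP to B3LYP-D3(BJ)/def2-TZVP, +9.4 kcal/mol is the shift of the difluoromethyl member's reaction energy and +7.0 kcal/mol that of the hydrogen member's; the difference reads +1.6 kcal/mol at B3LYP-D3(BJ)/def2-SVP and -0.8 kcal/mol at B3LYP-D3(BJ)/def2-TZVP and so changes by 2.4 kcal/mol.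

For 533 pairs from 315 reactions of the class, this change of level shifts a reaction energy by 7.0 kcal/mol and the difference within a pair by 0.5 kcal/mol, median sizes; in eight pairs out of ten the difference changes by at most 1.0 kcal/mol; for the 414 pairs that can be ranked at B3LYP-D3(BJ)/def2-SVP, the ranking at B3LYP-D3(BJ)/def2-TZVP is the same in 377, reversed in none and too close to call in 37; this pair is part of that count.

For a pair of the class that was not counted, carry the difference at B3LYP-D3(BJ)/def2-SVP over unchanged; eight times out of ten the difference at B3LYP-D3(BJ)/def2-TZVP lies within 1.0 kcal/mol of that; the lower member stays the lower in 377 of 414 pairs that can be ranked; for a single reaction energy the median shift is 7.0 kcal/mol, two times the difference's 0.5 kcal/mol or more; the counts compare one setting with the other and give no verdict on either level.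

For this pair the rule is off by 2.4 kcal/mol, a miss outside the 1.0 kcal/mol that covers eight pairs in ten; at B3LYP-D3(BJ)/def2-SVP the lower reaction energy belongs to the difluoromethyl member; at B3LYP-D3(BJ)/def2-TZVP the call is too close.

How often such an estimate holds was counted on some computed cases of the class; for further cases it may hold less often.

With the geometries unchanged, a better level, ωB97M-V/def2-TZVP, gives reaction energies of -41.3 kcal/mol for the difluoromethyl member and -40.6 kcal/mol for the hydrogen member.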